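What does the step `C[S:3]C.C1CCC([C:4](=[O:9])[O:2][OH:1])C1>>C[S:3](C)=[O:1].C1CCC([C:4]([OH:9])=[O:2])C1` do, bond by bond, and how high is its barrier?

S3 carries two methyl groups and has no bond to oxygen on the left of the arrow. O1 is the end of the peroxide unit: it bears H1 and is joined to O2. O2 stands on C4, which also carries the doubly bonded O9 and the cyclopentyl group. Two bonds form, S3-O1 and H1-O9, and two break, O1-H1 and O1-O2. As drawn, O2-C4 rises to a double bond and C4-O9 drops to a single bond.

As drawn, from left to right, this step is an oxidation of a sulfide or thiophene at sulfur by a peracid.

From the structures one would expect the sulfur lone pair to act as a good nucleophile toward a strongly electrophilic O1. The forecaster thought the cyclopentyl group would make this a generic aliphatic peracid. It concluded that the barrier should be that of such a generic case. The forecaster reasoned that S3-O1 and the peroxide cleavage should start first. It expected H1 to stay on O1 up to the saddle point. It reasoned that the negative charge developing on the carboxylate side would pull H1 across to O9. On that account S3-O1 was expected to change before H1-O9. The forecaster judged that the transition state would be central. It reasoned that the lag of the proton would give the path two stages.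

Barriers are counted from the complex of the two partners; unless something else is named they are given in electronic energy, in the gas phase, at B3LYP-D3(BJ)/def2-SVP. The bond orders are of Wiberg's kind, in the IAO basis.

Where does the transition state lie? The transition state comes at 44% of the stretch of the path in which the bonds change. The bonds to read there are S3-O1 and O1-O2: at 44% of the stretch of the path in which the bonds change the electronic energy at B3LYP-D3(BJ)/def2-SVP in the gas phase is 13.4 kcal/mol above the complex of the two partners, with S3-O1 at 2.12 Å (bond order 0.47), H1-O9 at 1.66 Å (0.14), O1-H1 at 1.01 Å (0.72), O1-O2 at 1.86 Å (0.48).

How high is the climb? The calculation gives a barrier of 20.6 kcal/mol in electronic energy above the complex of the two partners at ωB97M-V/def2-TZVP//B3LYP-D3(BJ)/def2-SVP in the gas phase. The path itself has a barrier of 13.4 kcal/mol in electronic energy above the complex of the two partners at B3LYP-D3(BJ)/def2-SVP in the gas phase. The blind forecast of 14.0 kcal/mol for the barrier in electronic energy above the complex of the two partners at B3LYP-D3(BJ)/def2-SVP in the gas phase came out 0.6 kcal/mol too high, which counts as a hit. On the position of the saddle point, the blind forecast that the transition state would be central does not hold: judged by how far the bond changes have come at the transition state, 28% on average (under 40% early, over 60% late), the transition state is early; the per cent of the stretch says where it lies on the way, which is another measure.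

Do the bonds change together or one after the other? The blind forecast that S3-O1 would change before H1-O9 along the path holds: along the path H1-O9 lags behind S3-O1. For the peroxide bond, O1-O2 is half changed at 43% of the stretch of the path in which the bonds change. Along the path O1-O2 changes before O1-H1. Along the path H1-O9 and O1-H1 change together. Regarding the shape of the path, the blind forecast that the path would run in two stages does not hold: the path has a single stage.

The next point concerns H1-O9 and O1-H1: at 76% of the stretch of the path in which the bonds change the electronic energy at B3LYP-D3(BJ)/def2-SVP in the gas phase is 7.7 kcal/mol above the complex of the two partners, with S3-O1 at 1.80 Å (bond order 0.81), H1-O9 at 1.54 Å (0.23), O1-H1 at 1.07 Å (0.62), O1-O2 at 2.14 Å (0.17).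

At 76% of that stretch the path is not yet at its end: the energy there lies 49.3 kcal/mol above the minimum at the product end of the path. The whole step has a reaction energy in electronic energy between the minima at the two ends of the path at B3LYP-D3(BJ)/def2-SVP in the gas phase that comes to -41.6 kcal/mol. A basis as small as def2-SVP describes oxidised sulfur poorly. On the same geometries the more reliable ωB97M-V/def2-TZVP gives this step a reaction energy of -52.2 kcal/mol.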